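`O=C(C(F)(F)F)/[CH:2]=[S+:1]/[O-:5].CCOC(=O)C[C:6]#[CH:3]`

Good morning. Start with the ring of five atoms in which the bonds change: C2, S1, O5, C6 and C3. Here is the reaction as drawn, and I want you to read it atom by atom: `O=C(C(F)(F)F)/[CH:2]=[S+:1]/[O-:5].CCOC(=O)C[C:6]#[CH:3]>>CCOC(=O)C[C:6]1=[CH:3][C@H:2](C(=O)C(F)(F)F)[S:1][O:5]1`. As drawn, from left to right, this step is a 1,3-dipolar cycloaddition of a sulfine (a thiocarbonyl oxide) to an alkyne. This sulfine has two forms, and this step starts from the one with the larger group on carbon across from the oxygen; its barrier and reaction energy count from that form alone.

Take the sulfine, `O=C(/[CH:2]=[S+:1]/[O-:5])C(F)(F)F`, on the left. C2 carries one hydrogen and a carbonyl group, and that carbonyl group carries a trifluoromethyl group. C2 is double-bonded to S1, and S1 is bonded to O5; the formal plus charge stands on S1 and the formal minus charge on O5. Now take the alkyne, `[CH:3]#[C:6]CC(=O)OCC`. C3 is its terminal carbon and holds a hydrogen. C6 holds a methylene group, and that methylene group leads to the ethyl ester.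

Put the two side by side and you can name the changes. Two new bonds form, C2-C3 and O5-C6, and they close the ring. C2-S1 drops to a single bond. C3-C6 is drawn triple on the left and double on the right. In `CCOC(=O)C[C:6]1=[CH:3][C@H:2](C(=O)C(F)(F)F)[S:1][O:5]1` you can trace the ring from C2 through S1, O5 and C6 to C3 and back to C2, with the ester side chain on C6 and the carbonyl group on C2. In the transition state the carbonyl group on C2 is s-cis: its oxygen stands on the same side of its bond to C2 as the double bond C2-S1.

Two conventions for all that comes next. What follows is electronic energy at B3LYP-D3(BJ)/def2-SVP in the gas phase, with each barrier counted from the complex of the two partners, wherever nothing else is named. By bond order is meant the Wiberg bond order in the IAO basis.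

Where does the transition state lie? The transition state comes at 38% of the stretch of the path in which the bonds change. Now keep your eye on C2-C3 and O5-C6. 38% of the way along the stretch of the path in which the bonds change, the electronic energy at B3LYP-D3(BJ)/def2-SVP in the gas phase lies 19.8 kcal/mol above the complex of the two partners; C2-C3 measures 2.16 Å (bond order 0.37), O5-C6 measures 2.19 Å (0.28).

How high is this barrier? The calculation gives a barrier that comes to 19.8 kcal/mol above the complex of the two partners, in electronic energy at B3LYP-D3(BJ)/def2-SVP in the gas phase. Right beside it stands a barrier that comes to 27.0 kcal/mol above the complex of the two partners, in electronic energy at ωB97M-V/def2-TZVP//B3LYP-D3(BJ)/def2-SVP in the gas phase.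

How far have the two forming bonds come at the transition state? The two forming bonds have made 32% of their change in bond order at the transition state, on average: by that measure (under 40% early, over 60% late) it is early; where it lies on the way, in per cent of the stretch, is another measure. The path has a single stage.

Look once more at C2-C3 and O5-C6. 100% of the way along the stretch of the path in which the bonds change, the electronic energy at B3LYP-D3(BJ)/def2-SVP in the gas phase lies 39.2 kcal/mol below the complex of the two partners; C2-C3 measures 1.57 Å (bond order 0.97), O5-C6 measures 1.42 Å (0.99). The path goes on beyond the point at 100% of that stretch: the energy there is still 14.6 kcal/mol above the minimum at the product end of the path. The calculation finds a reaction energy of -53.8 kcal/mol between the minima at the two ends of the path, in electronic energy at B3LYP-D3(BJ)/def2-SVP in the gas phase. The def2-SVP basis is too small for the bonds of oxidised sulfur. On the same geometries the more reliable ωB97M-V/def2-TZVP gives this step a reaction energy of -47.5 kcal/mol.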